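The forecaster could see the two drawn molecules and which bonds change; it could not see any energy, orbital or charge from the calculation. The reaction on the page is `O=[N+]([O-])c1ccc([N:4]=[N+:3]=[N-:5])cc1.C[C:9]#[C:7]c1ccoc1>>C[c:9]1[n:4](-c2ccc([N+](=O)[O-])cc2)[n:3][n:5][c:7]1-c1ccoc1`. As drawn, from left to right, this step is a 1,3-dipolar cycloaddition of an azide to an alkyne. Partner A is `[N-:5]=[N+:3]=[N:4]c1ccc([N+](=O)[O-])cc1`, which bears N3, N4 and N5, and partner B is `C[C:9]#[C:7]c1ccoc1`, which bears C7 and C9.

Reading the drawing, the azide is a chain of three nitrogens, N4, N3 and N5, with N4 joined to a benzene ring and N5 at the open end. A nitro group stands opposite the azide on that benzene ring. The alkyne has a methyl group on C9 and a furan ring on C7. In the product, N4-C9 and N5-C7 are new bonds, and a five-membered ring of C9, N4, N3, N5 and C7 has closed. A reader with only these drawings has three things to ask: how high the climb is, how long the two new bonds are at the saddle point, and where on the path that saddle point lies.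

The forecaster began with the groups on the two molecules. It reasoned that the nitro group would pull density out of the azide and lower its empty orbital. It expected the furan ring to feed the triple bond a little, and that pairing should narrow the frontier gap. The forecaster concluded that the barrier should come out somewhat below that of a plain aryl azide with a plain dialkyl alkyne, and it argued that a linear alkyne should still demand a proper climb. On the two new bonds, the forecaster reasoned that N5 would be the freer end of the azide and would carry the largest orbital coefficient, so N5-C7 should be drawn in closer. It thought the nitrophenyl ring on N4 and the methyl group on C9 would get in each other's way, so N4-C9 should stay longer at the saddle point. The forecaster reasoned that forming the triazole ring should release a great deal of energy. It argued that a step with that release and a climb still to make should have its transition state in the middle of the path.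

Now the calculation. The path has a single stage. For the climb, energies are given in electronic energy at ωB97M-V/def2-TZVP//B3LYP-D3(BJ)/def2-SVP in the gas phase and a barrier is counted from the complex of the two partners, unless something else is named. In the calculation, keeping the structures of the saddle point and of the minima on both sides as B3LYP-D3(BJ)/def2-SVP gave them, the barrier in electronic energy above the complex of the two partners in the gas phase is 23.6 kcal/mol at B3LYP-D3(BJ)/def2-SVP, 22.2 kcal/mol at B3LYP-D3(BJ)/6-31G(d), 25.6 kcal/mol at B3LYP-D3(BJ)/def2-TZVP, 28.8 kcal/mol at ωB97X-D/6-311+G(d,p) and 28.0 kcal/mol at ωB97M-V/def2-TZVP. The blind forecast of 26.0 kcal/mol for the barrier in electronic energy above the complex of the two partners at ωB97M-V/def2-TZVP//B3LYP-D3(BJ)/def2-SVP in the gas phase was 2.0 kcal/mol too low, which counts as a hit. The closed ring comes with a -62.5 kcal/mol reaction energy in electronic energy between the minima at the two ends of the path at ωB97M-V/def2-TZVP//B3LYP-D3(BJ)/def2-SVP in the gas phase.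

Next, the frontier orbitals of the two molecules. Partner B brings the HOMO of partner B at -6.1 eV at B3LYP-D3(BJ)/def2-SVP, and partner A brings the LUMO of partner A at -2.7 eV at B3LYP-D3(BJ)/def2-SVP. The gap from the HOMO of partner A to the LUMO of partner B at B3LYP-D3(BJ)/def2-SVP, 6.9 eV, is larger than the gap from the HOMO of partner B to the LUMO of partner A at B3LYP-D3(BJ)/def2-SVP, 3.3 eV.

The optimised saddle point is the place to look at the geometry of the ring being closed. The nitrogen bearing the nitrophenyl ring faces the methyl-bearing carbon, and the structure has N4-C9 at 2.31 Å at the transition state, set against N4-C9 at 1.37 Å at the product end of the path. The blind forecast of 2.30 Å for N4-C9 at the transition state was 0.01 Å too short, which counts as a hit. Across the other gap the structure has N5-C7 at 2.10 Å, set against N5-C7 at 1.37 Å at the product end of the path. The blind forecast of 2.15 Å for N5-C7 at the transition state was 0.05 Å too long, which counts as a hit.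

Lengths alone leave open how much bond is there, and for that a measure is needed: bond orders are Wiberg bond orders in the IAO basis and charges are IAO charges, at B3LYP-D3(BJ)/def2-SVP. The saddle point has N4-C9 with a bond order of 0.23 at the transition state and N5-C7 with a bond order of 0.33. Within the azide chain and the alkyne it carries N4-N3 with a bond order of 1.39, N3-N5 with a bond order of 2.12 and C9-C7 with a bond order of 2.38. Electrons have moved between the molecules as well: partner A has taken up 0.10 e of charge at the transition state, and partner B has given up 0.10 e of charge at the transition state.

That leaves the place of the saddle point on the path. N4-C9 has covered 19% of the way to its product bond order at the transition state, and N5-C7 has covered 25% of the way to its product bond order. The two forming bonds have made 22% of their change in bond order on average. The blind forecast that the transition state would be central does not hold: the saddle point is early.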